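What the forecaster could see was the drawn reaction, `c1n(c([CH:5]=[O:7])cc1)Nc1ccncc1.C1CCC[C:9]([N:3]2[C@@H](CCC2)C(=O)[OH:6])=[CH:10]1>>[N+:3]1(/[C@H](C(=O)[O-:6])CCC1)=[C:9]1/[C@@H:10]([C@H:5](c2cccn2Nc2ccncc2)[OH:7])CCCC1`, with the bonds that change named, the level and the medium; what it could not see was any number of the calculation. The change drawn is an addition of a proline enamine to an aldehyde. The substrate carries its aldehyde group, C5 double-bonded to O7, on a pyrrole ring, and the ring nitrogen bears an amino group linked to a pyridine ring. The cyclohexanone proline enamine has N3 of the proline ring bonded to C9 of a cyclohexene ring, with C9 double-bonded to C10. The carboxylic acid group on the proline ring holds H6 on O6. Between the two sides C5-C10 forms, O7-H6 forms and H6-O6 breaks. C9-C10 falls to a single bond, N3-C9 rises to a double bond and O7-C5 becomes single. In the product N3 bears a formal positive charge and O6 a formal negative charge.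

The forecaster expected C10 to attack C5 in a single cyclic event, with the acid delivering H6 to O7. It reasoned that donation from the pyrrole ring should make the aldehyde a modest electrophile. The addition should then cost more than with an electron-poor aryl aldehyde. The forecaster argued that in the gas phase the transition state could stay low only if the proton moved along with carbon-carbon bond formation. It reasoned that a bare alkoxide would be too basic to persist. O7 should therefore pull H6 strongly as it gained charge. The proton should then sit near the middle of its transfer, slightly closer to O6 because the carbon-carbon bond would be incomplete at the saddle point. The forecaster expected dispersion and a strong contact between the acid and the carbonyl group to offset much of the intrinsic cost.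

The neural network potential OrbMol v2 provided both energies and geometries. For the energies, counting starts at the separated molecules, with gas-phase electronic energy. The step comes with a reaction energy that comes to -11.6 kcal/mol between the separated, relaxed molecules of both sides. The computation finds a barrier of 4.5 kcal/mol. The blind forecast of 9.0 kcal/mol for the barrier ended up 4.5 kcal/mol too high. The path was traced from one initial conformer.

For the geometry of the carbon-carbon link, the optimised structures have C5-C10 at 2.03 Å at the saddle and C5-C10 measuring 1.57 Å at the product end of the path. As to the extent of change, GFN2-xTB provided the bond orders, of Wiberg's kind. The atoms around the new carbon-carbon bond show a bond order of 0.40 for C5-C10 in the transition state, a bond order of 1.33 for C9-C10 and a bond order of 1.38 for N3-C9. The carbonyl group shows a bond order of 1.38 for O7-C5. The two bonds to H6 show a bond order of 0.19 for O7-H6 and a bond order of 0.64 for H6-O6.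

The proton comes next, in lengths. On the O7 side, the structures show O7-H6 measuring 1.00 Å in the path's last minimum and O7-H6 measuring 1.44 Å at the saddle. The forecast of 1.27 Å for O7-H6 proved 0.17 Å too short. On the O6 side stand H6-O6 measuring 0.98 Å in the path's first minimum and H6-O6 measuring 1.05 Å at the transition state. The forecast of 1.17 Å for H6-O6 ended up 0.12 Å too long. The potential imitates ωB97M-V/def2-TZVPD. One shift fitted to DFT on steps of this kind lowered the energy of the saddle point by three tenths of a kcal/mol. Electronic energies include no zero-point energy, and a hydrogen moves in this step.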